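`CCC(=O)[C@H:3]1[C:4](=O)[O:6][C:9]1=C(C)C`

Start with the bonds to break and make, C3-C4 and O6-C9 on the one count, C3-C9 and C4-O6 on the other, all labelled in `CCC(=O)[C@H:3]1[C:4](=O)[O:6][C:9]1=C(C)C>>CCC(=O)[CH:3]=[C:9]=C(C)C.O=[C:4]=[O:6]`. The step drawn here, read from left to right, is a loss of carbon dioxide from a 4-alkylidene beta-lactone to an allene. On the left stands one molecule, a four-membered lactone ring that carries a ketone side chain and an exocyclic double bond. On the right stand two molecules, an allenyl ketone and carbon dioxide. C3-C4 breaks, which cuts the ring between the carbon bearing the side chain and the lactone carbonyl carbon. O6-C9 breaks as well, which parts the ring oxygen from the alkylidene carbon. No new pair of atoms is joined: C3 and C9 are neighbours on both sides, and C4 and O6 are too. C4-O6 rises to a double bond, and C4 and O6, with the carbonyl oxygen on C4, make up the carbon dioxide. C3-C9 rises to a double bond in the allene, where C9 is the central carbon. C3 carries the propanoyl group and is a stereocentre as drawn on the left; on the right it is an end carbon of the allene, and the stereocentre is gone. The far end of the allene is the carbon with the two methyl groups. The class is one in which one molecule becomes two; a reaction energy here is the product side's energy less the reactant side's, taken between the separate, relaxed molecules of the two sides; the geometries, the harmonic frequencies and the energies all come from one level, B3LYP-D3(BJ)/def2-SVP in the gas phase; each species counts as an ideal gas at 1 atm, 298.15 K. The electronic reaction energy of this step, -2.3 kcal/mol, becomes -15.9 kcal/mol in free energy: the correction amounts to -13.6 kcal/mol. The entropy term alone comes to -11.9 kcal/mol: two molecules move and turn freely where one did, and what was vibration is now free motion; the remaining -1.7 kcal/mol of the correction comes from zero-point energy and thermal enthalpy. For the 8,144 computed steps of whatever class in which one molecule becomes two, the largest with 24 non-hydrogen atoms, the corrections centre on a median of -15.1 kcal/mol, with four in five between -17.1 kcal/mol and -13.3 kcal/mol; where no class is known, take 15.1 kcal/mol off the electronic reaction energy and keep a margin of 2.0 kcal/mol. That margin comes from the steps counted, most of which lose a small molecule, and does not hold for every class: many steps that split a molecule take off about 18 kcal/mol. Narrowed to this class (60 counted steps) the median correction is -14.1 kcal/mol and four in five fall between -14.3 kcal/mol and -13.6 kcal/mol; this step lies at the upper end of that range. For a further step of the class: take 14.1 kcal/mol off its electronic reaction energy to obtain the one in free energy; margin 0.5 kcal/mol, as far as that range reaches from the median; it is the correction's spread that the margin measures: how accurate the reaction energy is at this level is another matter. This step by the coarser rule: -17.4 kcal/mol, against -15.9 kcal/mol from the calculation, a gap of 1.5 kcal/mol, inside that rule's margin of 2.0 kcal/mol. With the class known, -2.3 kcal/mol less 14.1 kcal/mol comes to -16.4 kcal/mol, which leaves 0.5 kcal/mol to the computed -15.9 kcal/mol, inside the class's margin of 0.5 kcal/mol; the nearer estimate is the class's.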